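`CC[C:5](C)=[C:3]=O.C1C[CH:2]=[CH:6]1`

Which bonds between C5, C3, C2 and C6 have to be made and broken in `CC[C:5](C)=[C:3]=O.C1C[CH:2]=[CH:6]1>>CC[C@:5]1(C)[C:3](=O)[C@@H:6]2CC[C@H:2]12`?

The step drawn here, read from left to right, is a [2+2] cycloaddition of a ketene with an alkene to a cyclobutanone.

What are the two molecules on the left? One is a ketene, in which C5 is doubly bonded to C3 and C3 is doubly bonded to oxygen. The other is cyclobutene, a ring of four carbons. Its double bond joins C6 and C2.

What stands on the right? There is one molecule, a bicycle of two four-membered rings that share an edge. The shared edge is C6-C2. One ring runs through C5, C3, C6 and C2, and the other closes through the two methylene carbons of the former cyclobutene.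

Which bonds are new, and which are gone? C5-C2 and C3-C6 are the new bonds. C5-C3 drops to a single bond, and C6-C2 drops to a single bond.

What sits at the reacting atoms? C5 carries an ethyl group and a methyl group. C3 carries the oxygen, which is the carbonyl oxygen of the product. C2 and C6 each carry one hydrogen and one ring methylene. In the product as drawn, C5, C6 and C2 are stereocentres.

The geometries come from B3LYP-D3(BJ)/def2-SVP and stay the same at both levels; reaction energies are differences between the separate, relaxed molecules of the two sides; electronic energies in the gas phase are used throughout.

For this step the calculation gives a reaction energy of -24.9 kcal/mol at B3LYP/def2-SVP and of -33.2 kcal/mol at B3LYP-D3(BJ)/def2-SVP, a shift of -8.3 kcal/mol.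

Within the class, over 85 counted steps, the median shift is -6.2 kcal/mol, with eight of ten between -7.5 kcal/mol and -5.0 kcal/mol; this step is among those counted and lies under that span.

On a further step of the class, the estimate of the reaction energy at B3LYP-D3(BJ)/def2-SVP is the value at B3LYP/def2-SVP less 6.2 kcal/mol, give or take 1.3 kcal/mol, that span's farthest reach from its median; that margin is on the change of level alone.

This step by the rule: -24.9 kcal/mol less 6.2 kcal/mol comes to -31.1 kcal/mol; the value computed at B3LYP-D3(BJ)/def2-SVP is -33.2 kcal/mol, a gap of 2.1 kcal/mol, outside the margin.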